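A: The step as drawn is `CC(O)(O)[CH2:8][CH2:9][C:6](C)=O>>C[CH:6]=O.CC(O)(O)[CH:8]=[CH2:9]`. C6 is a ketone carbon: it carries a methyl group and the carbonyl oxygen, and it is bonded to C9. C9 is a methylene that links C6 to C8. C8 carries H8 and stands next to a carbon with two hydroxyl groups and a methyl group.

B: Which bonds must change?

A: C6-H8 forms and C8-H8 breaks, so H8 moves from C8 to C6. C9-C6 breaks as well, and C8-C9 rises to a double bond. The two fragments are `C[CH:6]=O`, with C6 now an aldehyde carbon, and `[CH2:9]=[CH:8]C(C)(O)O`, which keeps both hydroxyl groups on the carbon next to C8. At the transition state the reacting atoms C6, H8, C8 and C9 form a ring of four atoms.

B: What would one expect from the structures alone?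

A: The forecaster reasoned that a four-centre shift of hydrogen to carbon would be a thermally unfavourable four-electron process. It expected the neighbouring groups to do little to help. The forecaster concluded that a forbidden topology and an uphill outcome should both push the barrier up.

B: And where on the path would the saddle point sit?

A: The forecaster judged that trading a carbon-carbon sigma bond and a carbon-hydrogen bond for a carbon-hydrogen bond and a pi bond would be an uphill exchange. It expected a late transition state that would look like the separated fragments.

B: Would the bonds move as one?

A: The forecaster thought that the bond changes would lack electronic coupling in a concerted cyclic sense. It expected C9-C6 to stretch and break ahead of the hydrogen shift. Radical-like character should build on C9 and C6. H8 would then hop from C8 to C6 in a second phase behind the saddle point. The forecaster pictured a path with two recognisable stages through a single transition state.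

B: Then to the calculation. What is the reference for energies and for bonds?

A: Barriers are counted from the minimum at the reactant end of the path; unless something else is named they are given in electronic energy, in the gas phase, at B3LYP-D3(BJ)/def2-SVP. By bond order is meant the Wiberg bond order in the IAO basis, by charge the IAO charge.

B: Take H8 between C8 and C6, and the C9-C6 bond beside it, partway up the climb. Where do they stand?

A: In the calculation, at 22% of the stretch of the path in which the bonds change the electronic energy at B3LYP-D3(BJ)/def2-SVP in the gas phase is 53.3 kcal/mol above the minimum at the reactant end of the path, with C6-H8 at 1.54 Å (bond order 0.17), C8-H8 at 1.18 Å (0.72), C9-C6 at 1.62 Å (0.89).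

B: Now the top of the climb. Where along the stretch does the saddle point lie, and how high is it?

A: The transition state lies at 46% of the stretch of the path in which the bonds change. The saddle point carries a barrier of 78.3 kcal/mol in electronic energy above the minimum at the reactant end of the path at B3LYP-D3(BJ)/def2-SVP in the gas phase. Beside that stands a barrier of 78.9 kcal/mol in electronic energy above the minimum at the reactant end of the path at ωB97M-V/def2-TZVP//B3LYP-D3(BJ)/def2-SVP in the gas phase. On the height, the blind forecast of 72.0 kcal/mol for the barrier in electronic energy above the minimum at the reactant end of the path at B3LYP-D3(BJ)/def2-SVP in the gas phase was 6.3 kcal/mol too low. The blind forecast that the transition state would be late holds: judged by how far the bond changes have come, the transition state is late.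

B: And the three bonds: do they change together or one after the other?

A: Along the computed path, C6-H8 is half changed at 36% of the stretch of the path in which the bonds change, C8-H8 is half changed at 34% of that stretch and C9-C6 is half changed at 56% of that stretch. Along the path C9-C6 lags behind C6-H8. As to the sequence, the blind forecast that C9-C6 would change before C8-H8 along the path does not hold: along the path C9-C6 lags behind C8-H8. The forecast that the path would run in two stages does not hold: the path has a single stage.

B: What do H8 and C9-C6 look like beyond the saddle point?

A: In the computed structures, at 51% of the stretch of the path in which the bonds change the electronic energy at B3LYP-D3(BJ)/def2-SVP in the gas phase is 77.5 kcal/mol above the minimum at the reactant end of the path, with C6-H8 at 1.17 Å (bond order 0.71), C8-H8 at 1.72 Å (0.13), C9-C6 at 1.79 Å (0.56). At 51% of that stretch the path is not yet at its end: the energy there lies 51.7 kcal/mol above the minimum at the product end of the path. The calculation gives a 25.8 kcal/mol reaction energy in electronic energy between the minima at the two ends of the path at B3LYP-D3(BJ)/def2-SVP in the gas phase.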